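`N/[CH:8]=[CH:4]/[CH:5]=[O:7]`

Notes to self on the ring closure. Four atoms carry every change here: C8, C4, C5 and O7, and at the saddle point these reacting atoms form a ring of four. The step is `N/[CH:8]=[CH:4]/[CH:5]=[O:7]>>N[CH:8]1[O:7][CH:5]=[CH:4]1`.

Reading the open chain `N/[CH:8]=[CH:4]/[CH:5]=[O:7]`: the amino group sits on C8, C8 is doubly bonded to C4, C4 is singly bonded to C5, and C5 carries the carbonyl oxygen O7. In the product `N[CH:8]1[O:7][CH:5]=[CH:4]1` the oxygen has been joined to the carbon that bears the amino group. C8-O7 forms, and it is the only new bond. The other three bonds of the chain stay in place but swap their character. C8-C4 drops to a single bond. C5-C4 rises to a double bond. C5-O7 drops to a single bond. The amino nitrogen keeps its bond to C8 throughout and is outside the set of reacting atoms.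

The saddle point and the minima on both sides of it were optimised at B3LYP-D3(BJ)/def2-SVP; the two further levels are single points on those structures.

Questions I want answered before quoting anything. How high is the barrier for this closure at the level of the geometries? What does each of the two further levels give for it? How much energy separates the two end minima at each of the three levels? And what is the shift in the barrier against the level of the geometries?

Convention before any number: energies are given in electronic energy at B3LYP-D3(BJ)/def2-SVP in the gas phase, unless something else is named, and a barrier is counted from the minimum at the reactant end of the path.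

Barriers, taking the three levels one after another: with the saddle point and the minima on both sides kept as optimised at B3LYP-D3(BJ)/def2-SVP, the barrier in electronic energy above the minimum at the reactant end of the path in the gas phase comes to 38.9 kcal/mol at B3LYP-D3(BJ)/def2-SVP, 37.9 kcal/mol at M06-2X/def2-TZVP and 35.7 kcal/mol at ωB97M-V/def2-TZVP.

Reaction energies next, same order of levels. The closure comes out with a 34.3 kcal/mol reaction energy in electronic energy between the minima at the two ends of the path at B3LYP-D3(BJ)/def2-SVP in the gas phase. The second level in the row assigns it a 28.6 kcal/mol reaction energy in electronic energy between the minima at the two ends of the path at M06-2X/def2-TZVP//B3LYP-D3(BJ)/def2-SVP in the gas phase. The third has a 28.1 kcal/mol reaction energy in electronic energy between the minima at the two ends of the path at ωB97M-V/def2-TZVP//B3LYP-D3(BJ)/def2-SVP in the gas phase.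

Now the shift, the one to keep beside the barrier whenever I quote it: going from B3LYP-D3(BJ)/def2-SVP to ωB97M-V/def2-TZVP//B3LYP-D3(BJ)/def2-SVP, in electronic energy in the gas phase, lowers the barrier, counted from the minimum at the reactant end of the path, by 3.2 kcal/mol.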